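The forecaster thought first of how much had to happen in a single motion. The structures as drawn set the task. The reactant `C[C@@H]1C(=O)N[C@@H]1C` is a ring of four atoms that holds an amide, with a methyl group on each of its two saturated ring carbons. The product `C[C@@H](N)[C@@H]1CC1=O` is a ring of three carbons that carries the carbonyl group, with a free amine on the side chain. In labels the step is `C[C@@H]1[C@H]([CH3:6])[C:3](=O)[NH:4]1>>C[C@H]([C@H]1[C:3](=O)[CH2:6]1)[NH2:4]`. The methyl carbon C6 gives up H6, which ends on the nitrogen N4. C3-C6 forms, and N4-C3 breaks.

The forecaster reasoned that a hydrogen moving between two poorly aligned atoms, with nothing to help it, would be costly. It reasoned that the amide bond should cost more to break than an ordinary single bond, since the nitrogen was thought to reinforce it by donating into the carbonyl group. The methyl carbon was expected to offer nothing to steady whatever character might develop on it. The forecaster argued that the small-ring ketone should lie well above the lactam in energy. From this the forecaster inferred a very high barrier. The forecaster concluded that the transition state would be late, because the step was expected to be strongly endothermic. It would then show the amide bond stretched nearly to rupture, and the hydrogen was expected to be close to nitrogen yet still above a normal bonded distance.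

What has to be known before any of this can be weighed? The geometry of the saddle point comes ahead of the energies. Is it a true saddle point at all? The optimised structure has a single imaginary frequency of 778i cm-1, and the reacting atoms form a ring of four atoms. Which motion does that mode carry? In it, of the stretching of the four forming and breaking bonds in the imaginary mode, C6-H6 makes up 83%, and of the stretching of the four forming and breaking bonds in the imaginary mode, N4-H6 makes up 15%.

How near is the hydrogen to nitrogen? The starting point is a C6-H6 distance of 1.10 Å at the reactant end of the path. At the saddle point the calculation finds a C6-H6 distance of 1.91 Å at the transition state and an N4-H6 distance of 1.10 Å. The forecast of 1.35 Å for N4-H6 is 0.25 Å longer than the calculated value. For reference, the amine ends with an N4-H6 distance of 1.02 Å at the product end of the path.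

How long has the amide bond become? It begins with an N4-C3 distance of 1.37 Å at the reactant end of the path and reaches an N4-C3 distance of 1.64 Å at the transition state. On this bond, the forecast of 2.05 Å for N4-C3 is 0.41 Å longer than the calculated value. The ring closure is the remaining distance to ask about. The computed structure shows a C3-C6 distance of 2.21 Å, against a C3-C6 distance of 1.47 Å at the product end of the path.

Lengths alone do not say how far a bond has changed, so bond orders are needed. A word on definitions: the bond orders are of Wiberg's kind, in the IAO basis and the charges are IAO charges. For the two bonds to hydrogen, C6-H6 stands at 81% of its change in bond order at the transition state, and N4-H6 stands at 72% of its change in bond order. For the two bonds of the carbon and nitrogen skeleton, N4-C3 stands at 42% of its change in bond order, and C3-C6 stands at 16% of its change in bond order. Where does the electron density go while the hydrogen leaves? C6 carries a charge of -0.38 e on C6 at the reactant end of the path and then a charge of -0.68 e on C6 at the transition state. As for the sequence, along the path C6-H6 and N4-H6 change together, and along the path N4-H6 changes before C3-C6. The path runs in one stage. What does all this come to for the place of the saddle point on the path? The answer is an average: on average the four forming and breaking bonds stand at 53% of their change in bond order at the transition state. The blind forecast that the transition state would be late does not hold: the transition state is central.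

How high is the climb, and from where is it counted? The convention comes before the number: unless something else is named, an energy here is an electronic energy at B3LYP-D3(BJ)/def2-SVP in the gas phase, and a barrier is counted from the minimum at the reactant end of the path. The two ends of the path are separated by a 39.4 kcal/mol reaction energy in electronic energy between the minima at the two ends of the path at B3LYP-D3(BJ)/def2-SVP in the gas phase. Does the choice of functional matter for the height? One check yields a barrier in electronic energy above the minimum at the reactant end of the path at M06-2X/def2-TZVP//B3LYP-D3(BJ)/def2-SVP in the gas phase that comes to 90.3 kcal/mol. A second check yields a barrier in electronic energy above the minimum at the reactant end of the path at ωB97M-V/def2-TZVP//B3LYP-D3(BJ)/def2-SVP in the gas phase that comes to 89.1 kcal/mol. At the level of the geometry itself the step has a barrier in electronic energy above the minimum at the reactant end of the path at B3LYP-D3(BJ)/def2-SVP in the gas phase that comes to 92.1 kcal/mol. Against that value, the blind forecast of 75.0 kcal/mol for the barrier in electronic energy above the minimum at the reactant end of the path at B3LYP-D3(BJ)/def2-SVP in the gas phase lies 17.1 kcal/mol under the calculated value.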